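How high is the barrier of the step `CC(=O)/[CH:8]=[N+:2](/C)[O-:4].CC[C:9](C)=[CH2:3]>>CC[C@@:9]1(C)[O:4][N:2](C)[C@@H:8](C(C)=O)[CH2:3]1`, and which of its possible values does "the barrier" stand for?

C8 carries a hydrogen and an acetyl group and is double-bonded to N2. N2 carries a methyl group and O4, with a formal positive charge on N2 and a formal negative charge on O4. In the alkene, C3 is a methylene end, while C9 bears a methyl and an ethyl group. C8-C3 and O4-C9 form as new bonds, and C8-N2 and C3-C9 each drop to a single bond. The product holds a ring of five atoms: C8, N2, O4, C9 and C3.

The step drawn here, read from left to right, is a 1,3-dipolar cycloaddition of a nitrone to an alkene.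

The forecaster reasoned that the acetyl group on C8 should make the nitrone a better acceptor toward the alkene. It expected the quaternary centre forming at C9 to put the barrier above those of the simplest nitrone and alkene cases. For the overall step the forecaster expected a release of energy, because two pi bonds would be traded for two sigma bonds and the charge separation of the nitrone would be quenched. It reasoned that the quaternary carbon should limit that gain slightly.

The calculation treats the endo transition state, in which the acetyl carbonyl group is s-trans to the C8-N2 double bond and the reacting atoms form a ring of five atoms. The level is ωB97M-V/def2-TZVP//B3LYP-D3(BJ)/def2-SVP in the gas phase, the energies are given in electronic energy and a barrier is counted from the separated molecules, unless something else is named. The saddle point then stands at a barrier that comes to 14.0 kcal/mol above the separated molecules, in electronic energy at ωB97M-V/def2-TZVP//B3LYP-D3(BJ)/def2-SVP in the gas phase. The blind forecast of 14.0 kcal/mol for the barrier in electronic energy above the separated molecules at ωB97M-V/def2-TZVP//B3LYP-D3(BJ)/def2-SVP in the gas phase is exactly the calculated value and counts as a hit.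

Zero-point energy is the vibrational energy that a molecule keeps even at absolute zero. With that term included, the step has a barrier that comes to 14.9 kcal/mol above the separated molecules, in electronic energy with zero-point energy at ωB97M-V/def2-TZVP//B3LYP-D3(BJ)/def2-SVP in the gas phase. Enthalpy comes next, with a barrier that comes to 14.5 kcal/mol above the separated molecules, in enthalpy at ωB97M-V/def2-TZVP//B3LYP-D3(BJ)/def2-SVP in the gas phase. The move to free energy brings a barrier that comes to 27.6 kcal/mol above the separated molecules, in free energy (harmonic, 1 atm) at ωB97M-V/def2-TZVP//B3LYP-D3(BJ)/def2-SVP in the gas phase. The treatment of the low modes then gives a barrier that comes to 28.4 kcal/mol above the separated molecules, in free energy (low modes after Grimme, 1 atm) at ωB97M-V/def2-TZVP//B3LYP-D3(BJ)/def2-SVP in the gas phase. The standard state remains, and the harmonic treatment comes to a barrier that comes to 25.7 kcal/mol above the separated molecules, in free energy (harmonic, 1 M) at ωB97M-V/def2-TZVP//B3LYP-D3(BJ)/def2-SVP in the gas phase. The low-mode treatment on that standard state has a barrier that comes to 26.5 kcal/mol above the separated molecules, in free energy (low modes after Grimme, 1 M) at ωB97M-V/def2-TZVP//B3LYP-D3(BJ)/def2-SVP in the gas phase.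

The method can change while the structures stay: with the saddle point and the minima on both sides kept as optimised at B3LYP-D3(BJ)/def2-SVP, the barrier in electronic energy above the separated molecules in the gas phase comes to 9.5 kcal/mol at B3LYP-D3(BJ)/def2-SVP, 13.2 kcal/mol at PBE0-D3(BJ)/def2-TZVP, 13.8 kcal/mol at ωB97X-D/6-311+G(d,p), 11.6 kcal/mol at ωB97X-D/def2-SVP and 14.0 kcal/mol at ωB97M-V/def2-TZVP. To begin, with B3LYP-D3(BJ)/def2-SVP as the reference, ωB97X-D/def2-SVP//B3LYP-D3(BJ)/def2-SVP gives a barrier, counted from the separated molecules, that is 2.1 kcal/mol higher, in electronic energy in the gas phase. Next, with B3LYP-D3(BJ)/def2-SVP as the reference, PBE0-D3(BJ)/def2-TZVP//B3LYP-D3(BJ)/def2-SVP gives a barrier, counted from the separated molecules, that is 3.7 kcal/mol higher, in electronic energy in the gas phase. Then, with B3LYP-D3(BJ)/def2-SVP as the reference, ωB97X-D/6-311+G(d,p)//B3LYP-D3(BJ)/def2-SVP gives a barrier, counted from the separated molecules, that is 4.3 kcal/mol higher, in electronic energy in the gas phase.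

Where does the step lead? The path ends with a reaction energy of -29.8 kcal/mol between the minima at the two ends of the path, in electronic energy at ωB97M-V/def2-TZVP//B3LYP-D3(BJ)/def2-SVP in the gas phase. The geometry's own method has a reaction energy of -22.1 kcal/mol between the minima at the two ends of the path, in electronic energy at B3LYP-D3(BJ)/def2-SVP in the gas phase. The two sides also show a reaction energy of -35.3 kcal/mol between the separate, relaxed molecules of the two sides, in electronic energy at ωB97M-V/def2-TZVP//B3LYP-D3(BJ)/def2-SVP in the gas phase. The blind forecast of -30.0 kcal/mol for the reaction energy in electronic energy between the separate, relaxed molecules of the two sides at ωB97M-V/def2-TZVP//B3LYP-D3(BJ)/def2-SVP in the gas phase lies 5.3 kcal/mol over the calculated value.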